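The forecaster reasoned from this drawing alone: `c1ccc([N+:2](=[CH2:4])[O-:3])cc1.O=C1OC(=O)[CH:1]=[CH:5]1>>O=C1OC(=O)[C@H:1]2[O:3][N:2](c3ccccc3)[CH2:4][C@@H:5]12`. I start by reading it as drawn. On the left, N2 carries a phenyl ring, O3 and the methylene carbon C4. N2 bears a formal plus charge and O3 a formal minus charge. The second molecule is a cyclic anhydride. Its five-membered ring holds one oxygen, two carbonyl carbons and the double bond between C1 and C5. On the right, C4-C5 forms and O3-C1 forms. C5-C1 drops to a single bond. C4-N2 drops to a single bond as well. The product has a new five-membered ring, fused to the anhydride ring at C1 and C5. That settles what I am looking at.

As drawn, from left to right, this step is a 1,3-dipolar cycloaddition of a nitrone to an alkene.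

Partner A is `[CH2:4]=[N+:2]([O-:3])c1ccccc1`, which bears N2, O3 and C4, and partner B is `O=C1[CH:5]=[CH:1]C(=O)O1`, which bears C1 and C5.

I stay with the forecaster for a moment. The forecaster reasoned that the two carbonyl groups would pull density from C1 and C5 alike. It thought the alkene would be strongly electron-poor, and it reasoned that the dipole would act mainly as the electron donor. The forecaster argued that this double activation would bring the barrier down strongly. It concluded that the barrier would be low. The forecaster mistook the unsubstituted end C4 for the more nucleophilic terminus, which in a nitrone is the oxygen. Both forming bonds should still be long at the transition state, and the carbon-carbon bond should be somewhat shorter than the carbon-oxygen bond. The forecaster expected a transition state on the early side because the reaction should be strongly exothermic.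

Now I open the calculation. I fix one convention before any energy: energies are given in electronic energy at M06-2X/def2-TZVP//B3LYP-D3(BJ)/def2-SVP in the gas phase and a barrier is counted from the separated molecules, unless something else is named. How many stages are there? The path has a single stage. So I need one height. A cross-check comes to a 3.8 kcal/mol barrier at ωB97X-D/def2-TZVP//B3LYP-D3(BJ)/def2-SVP in the gas phase, in electronic energy, above the separated molecules. The calculation gives a 2.8 kcal/mol barrier at M06-2X/def2-TZVP//B3LYP-D3(BJ)/def2-SVP in the gas phase, in electronic energy, above the separated molecules. The blind forecast of 9.5 kcal/mol for the barrier in electronic energy above the separated molecules at M06-2X/def2-TZVP//B3LYP-D3(BJ)/def2-SVP in the gas phase proved 6.7 kcal/mol too high. For the whole step I take a reaction energy of -35.5 kcal/mol at M06-2X/def2-TZVP//B3LYP-D3(BJ)/def2-SVP in the gas phase, in electronic energy, between the separate, relaxed molecules of the two sides.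

What does it cost to deform each partner on the way up? The electronic distortion energy of partner B at B3LYP-D3(BJ)/def2-SVP in the gas phase, 8.9 kcal/mol, is smaller than that of partner A, 12.1 kcal/mol. Against that cost stands an electronic interaction energy of -26.2 kcal/mol between the two distorted partners at the transition state at B3LYP-D3(BJ)/def2-SVP in the gas phase. Which frontier pairing is the closer one? The gap from the HOMO of partner B to the LUMO of partner A at B3LYP-D3(BJ)/def2-SVP, 6.8 eV, is larger than the gap from the HOMO of partner A to the LUMO of partner B at B3LYP-D3(BJ)/def2-SVP, 2.8 eV.

Now I turn to the geometry. The path I am following is endo. At the transition state the reacting atoms form a ring of five atoms. The optimised structure has a C4-C5 distance of 2.09 Å at the transition state. The forecast of 2.18 Å for C4-C5 proved 0.09 Å too long, which counts as a hit. For the other forming bond I find an O3-C1 distance of 2.14 Å. The forecast of 2.32 Å for O3-C1 proved 0.18 Å too long. Where do these two bonds finish? The path ends with a C4-C5 distance of 1.55 Å at the product end of the path and an O3-C1 distance of 1.44 Å.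

Lengths alone leave me short of a position on the path, so I need bond orders. Bond orders are Wiberg bond orders in the IAO basis and charges are IAO charges, at B3LYP-D3(BJ)/def2-SVP. The saddle point carries a C4-C5 bond order of 0.43 at the transition state and an O3-C1 bond order of 0.32. Three old bonds in the same structure show a C4-N2 bond order of 1.32, a C5-C1 bond order of 1.41 and an N2-O3 bond order of 1.25. C4-C5 stands at 42% of its change in bond order, and O3-C1 stands at 31% of its change in bond order. On average the two forming bonds stand at 37% of their change in bond order. Where on the path does this structure stand? The blind forecast that the transition state would be early holds: the transition state is early.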